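`C[N:9]=[N+:8]=[N-:3].C[C:4](C)=[CH:7]C1OCCO1`

How high is the barrier of this step, and which number am I to quote for it?

On the azide, N9 carries a methyl group and N3 at the other end carries nothing, with N8 between them. On the alkene, C4 carries two methyl groups, while C7 carries one hydrogen and a five-membered ring with two oxygen atoms: `C[N:9]=[N+:8]=[N-:3].C[C:4](C)=[CH:7]C1OCCO1>>C[N:9]1[N:8]=[N:3][C@H:7](C2OCCO2)[C:4]1(C)C`. Two bonds form, N9-C4 and N3-C7. A new five-membered ring closes, and C4-C7 and N8-N9 each drop to a single bond.

As drawn, from left to right, this step is a 1,3-dipolar cycloaddition of an azide to an alkene.

What would one expect from these structures alone? The forecaster reasoned that neither partner carried a strong activating group. It thought the azide would have to bend and the alkene would have to pyramidalize on the way up. The forecaster judged that the groups on C4 and C7 would raise the barrier further. For the product, the forecaster reasoned that two new sigma bonds to nitrogen would release energy. It expected the weakly bonded ring and the two methyl groups on C4 to give back part of that energy.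

Now to the height of the climb. Unless something else is named, barriers are counted from the separated molecules and given in electronic energy, in the gas phase, at ωB97M-V/def2-TZVP//B3LYP-D3(BJ)/def2-SVP. With that settled, the calculation gives a barrier that comes to 18.1 kcal/mol in electronic energy above the separated molecules at ωB97M-V/def2-TZVP//B3LYP-D3(BJ)/def2-SVP in the gas phase. The blind forecast of 22.0 kcal/mol for the barrier in electronic energy above the separated molecules at ωB97M-V/def2-TZVP//B3LYP-D3(BJ)/def2-SVP in the gas phase was 3.9 kcal/mol too high.

That is one number for one saddle point, and the same saddle point carries others, so let us go from one kind of energy to the next. Zero-point energy is the vibrational energy that a molecule keeps even at absolute zero. With that term included, the step has a barrier that comes to 19.2 kcal/mol in electronic energy with zero-point energy above the separated molecules at ωB97M-V/def2-TZVP//B3LYP-D3(BJ)/def2-SVP in the gas phase. Enthalpy brings a barrier that comes to 18.5 kcal/mol in enthalpy above the separated molecules at ωB97M-V/def2-TZVP//B3LYP-D3(BJ)/def2-SVP in the gas phase. Free energy brings a barrier that comes to 32.8 kcal/mol in free energy (harmonic, 1 atm) above the separated molecules at ωB97M-V/def2-TZVP//B3LYP-D3(BJ)/def2-SVP in the gas phase. With the low modes handled after Grimme, the same saddle point has a barrier that comes to 32.8 kcal/mol in free energy (low modes after Grimme, 1 atm) above the separated molecules at ωB97M-V/def2-TZVP//B3LYP-D3(BJ)/def2-SVP in the gas phase. The other standard state brings a barrier that comes to 30.9 kcal/mol in free energy (harmonic, 1 M) above the separated molecules at ωB97M-V/def2-TZVP//B3LYP-D3(BJ)/def2-SVP in the gas phase. With both changes, the step has a barrier that comes to 30.9 kcal/mol in free energy (low modes after Grimme, 1 M) above the separated molecules at ωB97M-V/def2-TZVP//B3LYP-D3(BJ)/def2-SVP in the gas phase.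

Now hold the structures still and change only the method. Level after level on the same structures (the saddle point and the minima on both sides, from B3LYP-D3(BJ)/def2-SVP), the barrier in electronic energy above the separated molecules in the gas phase reads 11.9 kcal/mol at B3LYP-D3(BJ)/def2-SVP, 20.2 kcal/mol at B3LYP/6-31G(d), 17.8 kcal/mol at ωB97X-D/6-311+G(d,p) and 18.1 kcal/mol at ωB97M-V/def2-TZVP. The level that supplied the geometries is the reference for the next two shifts. In electronic energy in the gas phase, the change from B3LYP-D3(BJ)/def2-SVP to B3LYP/6-31G(d)//B3LYP-D3(BJ)/def2-SVP raises the barrier, counted from the separated molecules, by 8.3 kcal/mol. In electronic energy in the gas phase, the change from B3LYP-D3(BJ)/def2-SVP to ωB97X-D/6-311+G(d,p)//B3LYP-D3(BJ)/def2-SVP raises the barrier, counted from the separated molecules, by 5.9 kcal/mol.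

Last, where does the step lead? The path shows a -26.9 kcal/mol reaction energy in electronic energy between the minima at the two ends of the path at ωB97M-V/def2-TZVP//B3LYP-D3(BJ)/def2-SVP in the gas phase. The path also shows a -21.7 kcal/mol reaction energy in electronic energy between the minima at the two ends of the path at B3LYP-D3(BJ)/def2-SVP in the gas phase. The step has a -34.4 kcal/mol reaction energy in electronic energy between the separate, relaxed molecules of the two sides at ωB97M-V/def2-TZVP//B3LYP-D3(BJ)/def2-SVP in the gas phase. The blind forecast of -20.0 kcal/mol for the reaction energy in electronic energy between the separate, relaxed molecules of the two sides at ωB97M-V/def2-TZVP//B3LYP-D3(BJ)/def2-SVP in the gas phase was 14.4 kcal/mol too high.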